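`C[C:7](O)([N:5]=[O:3])[C:2](=O)O`

One bond has to be made, C2-N5, and one has to be broken, C7-C2, and you can read both off the reaction as drawn: `C[C:7](O)([N:5]=[O:3])[C:2](=O)O>>C/[C:7](O)=[N+:5](/[O-:3])[C:2](=O)O`. Sorted by what happens to the bonds, this step stands with steps that start from one molecule, from a public data set, recomputed alike, in which likewise a carbon-nitrogen bond forms, a carbon-carbon bond breaks, a carbon-nitrogen single bond becomes a double bond and a nitrogen-oxygen double bond becomes a single bond. Of a structure only the changing bonds, and which of them have an atom in common, decide on membership; 9 non-hydrogen atoms is the largest member's size. What is the reactant? It is a single neutral molecule, and its centre is C7, which carries four groups: a methyl group, a hydroxyl group, the nitroso nitrogen N5 and the carboxyl carbon C2. Look at N5: it has two neighbours, C7 by a single bond and O3 by a double bond, and it bears no formal charge. And C2? It is the carbon of a carboxylic acid group, and its one link to the rest of the molecule is the C7-C2 bond. What has to happen at the nitrogen? C2 has to end up on N5, and in the same step C7 gives up C2, C7-N5 rises to a double bond and N5-O3 drops to a single bond. Where do the formal charges land? The product is a nitrone: N5 bears a positive formal charge and the carboxylic acid group, O3 bears a negative formal charge, and C7 is doubly bonded to N5. At the saddle point, three of the four labelled atoms form a ring, and the other labelled atom lies outside it. Counted from the minimum at the reactant end of the path: electronic energies, gas phase, geometries from B3LYP-D3(BJ)/def2-SVP throughout. At B3LYP-D3(BJ)/def2-SVP this step's barrier is 39.5 kcal/mol, at ωB97M-V/def2-TZVP 43.2 kcal/mol: a move by +3.7 kcal/mol. Its class, 33 steps computed alike, has a median of +4.0 kcal/mol for that change, with eight of ten from +2.6 kcal/mol to +5.7 kcal/mol: this step lies inside that span. A next step of this class computed alike: its barrier at B3LYP-D3(BJ)/def2-SVP plus the class's median, give or take 1.7 kcal/mol, is what to expect at ωB97M-V/def2-TZVP: it held in eight of ten or more of these steps. This step's own barriers, 39.5 kcal/mol at B3LYP-D3(BJ)/def2-SVP and 43.2 kcal/mol at ωB97M-V/def2-TZVP, differ by 3.7 kcal/mol; with the median added the sum reads 43.5 kcal/mol and misses by 0.3 kcal/mol: within the allowance. This step belongs to the 33 steps counted.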